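How far along its path does the saddle point of `FC(F)(F)O[C:5]1=[CH:7][CH:4]=[CH:9]C[CH2:1]1>>FC(F)(F)O[C:5]1=[CH:1]C[CH2:9][CH:4]=[CH:7]1` lie, and where does that stand among steps of its kind?

Start with the bonds to be made and broken, which you can read from the labels: H1-C9 forms and H1-C1 breaks. As drawn, from left to right, this step is a [1,5]-sigmatropic hydrogen shift.

Now take the two molecules one at a time. The reactant, `FC(F)(F)O[C:5]1=[CH:7][CH:4]=[CH:9]C[CH2:1]1`, is a six-membered carbon ring. Walk around it from C5 and you meet C7, C4, C9, an unlabelled methylene carbon, C1, and then C5 again. Its double bonds are C5-C7 and C4-C9, and C7-C4 is the single bond that joins them into a diene. C1 is a methylene carbon too: it carries H1 and one further hydrogen. C7, C4 and C9 carry one hydrogen each. C5 carries no hydrogen. It carries the trifluoromethoxy group, bound through its oxygen, so the group stands at one end of the diene and right next to C1, the carbon that gives up H1.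

The product, `FC(F)(F)O[C:5]1=[CH:1]C[CH2:9][CH:4]=[CH:7]1`, is an isomer with the same ring and the same group on C5. Its double bonds are C1-C5 and C7-C4, and C5-C7 is the single bond that joins them. C9 is now a methylene carbon, holding the former H1 and one further hydrogen, and C1 carries one hydrogen. The trifluoromethoxy group therefore stands on an inner carbon of the new diene.

Put the two side by side and the account of the step is short. H1 travels from C1 to C9, the two ends of the chain C1, C5, C7, C4, C9, and C5, the carbon with the trifluoromethoxy group, lies on that chain next to C1. Along the chain, double and single bonds change places. C1-C5 rises to a double bond. C7-C4 rises to a double bond. C5-C7 drops to a single bond. C4-C9 drops to a single bond. All of this happens in the same step. The unlabelled methylene carbon is bonded to both C1 and C9 and keeps its two hydrogens from reactant to product.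

Energies are electronic, at B3LYP-D3(BJ)/def2-SVP in the gas phase, counted from the minimum at the reactant end of the path; how far a bond has come means the share made of its change in Wiberg bond order between the path's two ends. 44.5 kcal/mol is the barrier, +1.7 kcal/mol the reaction energy. The saddle point in numbers: H1-C9 1.51 Å (bond order 0.44) and H1-C1 1.52 Å (bond order 0.43). At the saddle point the two forming and breaking bonds have come 50% of their way on the mean; its class, 508 steps computed alike, has a median of 49%, with eight of ten from 47% to 51%: this step lies at the upper edge of that span, within a point of its end. Of these steps the half with a reaction energy of -3.4 kcal/mol or under has its saddle points at a median of 49%, the other half at 50%: within a point of each other: in this class the two halves do not part; this step is of the half with the higher reaction energies. Three classes, computed alike and ordered by their median reaction energies, each with that median and, behind it, the median of how far the bonds have come at its saddle points: 123 steps of the kind a 1,3-dipolar cycloaddition of an azomethine ylide to an alkyne: -67.2 kcal/mol, 21%; 45 steps of the kind a 1,3-dipolar cycloaddition of an azimine to an alkene: -26.9 kcal/mol, 39%; this step's own class, 508 steps: -3.4 kcal/mol, 49%. Eight of ten or more of the steps of this step's class keep within 2 points of its median; allow for as much on a next step of the class.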